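Bonds to track in `CC[C:6](=[O:8])/[C:3](c1ccccn1)=[C:9](/C)[O:4][SiH3:5]>>CC/[C:6]([O:8][SiH3:5])=[C:3](\c1ccccn1)[C:9](C)=[O:4]`: O8-Si5 to make, O4-Si5 to break.

The step drawn here, read from left to right, is a 1,5-shift of a silyl group between the two oxygens of a silyl enol ether of a 1,3-dicarbonyl compound.

The reactant is a silyl enol ether: C3 is double-bonded to C9, and O4 on C9 carries the silyl group, Si5 with its three hydrogens. C9 also bears a methyl group. C3 bears a pyridine ring, joined through the ring carbon next to the nitrogen, and C6, the carbon of a ketone. C6 holds O8 as its carbonyl oxygen and an ethyl group. Across C3-C9 as drawn, C6 and O4 stand cis, and the methyl group on C9 stands cis to the pyridine ring. Si5 passes from O4 to O8. In the product O8 is the silyl ether oxygen on C6, and O4 is the carbonyl oxygen of an acetyl group on C9. Along O4, C9, C3, C6, O8 the drawn bonds change as well: C9-O4 rises to a double bond and C6-C3 rises to a double bond, and O8-C6 drops to a single bond and C3-C9 drops to a single bond. The product is itself a silyl enol ether, and across C6-C3 as drawn O8 stands cis to C9, with the ethyl group cis to the pyridine ring.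

Every barrier is taken from the reactant at its lowest located minimum; barriers are told in electronic energy, at B3LYP-D3(BJ)/def2-SVP; every structure stays as optimised in the gas phase; a solvent model changes the energy alone. The barrier of this step is 3.6 kcal/mol in a conductor-like polarizable continuum model of acetonitrile, 3.5 kcal/mol in the SMD (solvation model based on density) continuum model of acetonitrile: a change of -0.1 kcal/mol. Taking the 171 counted steps of the class together, eight of ten shifts lie from -0.3 kcal/mol to -0.2 kcal/mol, around a median of -0.2 kcal/mol; this step is one of the counted; it lies above that span. Where a further step of this class comes in, take 0.2 kcal/mol off the value in the conductor-like model of acetonitrile, and the result estimates that step's barrier in the SMD model of acetonitrile; the margin on that is 0.1 kcal/mol (so far does the span reach from its median); that margin is on the change of model alone. With this step's own numbers the rule reads 3.6 kcal/mol less 0.2 kcal/mol, or 3.4 kcal/mol; the barrier computed in the SMD model of acetonitrile is 3.5 kcal/mol, so that 0.1 kcal/mol lies between the two, inside the margin; with nothing taken off the gap would be the same, 0.1 kcal/mol; a step past the span's end nearer the median may still be inside the margin, which goes by the longer side.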